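`FC(F)(F)C(F)(F)[C:6](COC/[CH:2]=[CH:5]/[CH:1]=[CH2:3])=[CH2:4]`

Question: how high is the barrier of this step, and what does that number count?

The reacting carbon C6 carries a perfluoroethyl group and is doubly bonded to the methylene end C4. Two methylene groups and an oxygen link C6 to C2. C2 is doubly bonded to C5, C5 is singly bonded to C1, and C1 is doubly bonded to the methylene end C3. The reaction, with labels on the reacting atoms, is `FC(F)(F)C(F)(F)[C:6](COC/[CH:2]=[CH:5]/[CH:1]=[CH2:3])=[CH2:4]>>FC(F)(F)C(F)(F)[C@@:6]12COC[C@H:2]1[CH:5]=[CH:1][CH2:3][CH2:4]2`. The product is drawn with a five-membered ring holding the oxygen, fused to a six-membered carbocycle. Two bonds form: C3-C4 and C2-C6. C1-C5 rises to a double bond, while C1-C3, C2-C5 and C4-C6 drop to single bonds. The step drawn here, read from left to right, is an intramolecular Diels-Alder reaction.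

The forecaster reasoned that the perfluoroethyl group should make the alkene a readier partner for the diene. It reasoned that the same group would push into the forming ring at a carbon that must become a quaternary ring-fusion centre. The forecaster expected the trans approach to stretch the short tether, and it concluded that these costs should raise the barrier. The forecaster reasoned that exchanging two pi bonds for two sigma bonds should release energy, and it judged that the trans-fused product with its quaternary carbon would give part of that gain back.

Energies are given in electronic energy at ωB97M-V/def2-TZVP//B3LYP-D3(BJ)/def2-SVP in the gas phase, unless something else is named, and a barrier is counted from the reactant at its lowest located minimum. The bare electronic energy comes first, and the calculation gives a 26.8 kcal/mol barrier in electronic energy above the reactant at its lowest located minimum at ωB97M-V/def2-TZVP//B3LYP-D3(BJ)/def2-SVP in the gas phase. On the barrier, the blind forecast of 27.0 kcal/mol for the barrier in electronic energy above the reactant at its lowest located minimum at ωB97M-V/def2-TZVP//B3LYP-D3(BJ)/def2-SVP in the gas phase came out 0.2 kcal/mol too high, which counts as a hit.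

Zero-point energy is the next term, and here the count stands at a 28.2 kcal/mol barrier in electronic energy with zero-point energy above the reactant at its lowest located minimum at ωB97M-V/def2-TZVP//B3LYP-D3(BJ)/def2-SVP in the gas phase. Going from electronic energy to electronic energy with zero-point energy at B3LYP-D3(BJ)/def2-SVP in the gas phase raises the barrier, counted from the reactant at its lowest located minimum, by 1.4 kcal/mol. Enthalpy comes next, as a 26.5 kcal/mol barrier in enthalpy above the reactant at its lowest located minimum at ωB97M-V/def2-TZVP//B3LYP-D3(BJ)/def2-SVP in the gas phase. Going from electronic energy to enthalpy at B3LYP-D3(BJ)/def2-SVP in the gas phase moves the barrier, counted from the reactant at its lowest located minimum, by 0.2 kcal/mol, which counts as about the same.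

The next quantity is the one that fixes the rate of the step: the gap between the transition state and the reactant at a given temperature and standard state. The harmonic treatment yields a 32.9 kcal/mol barrier in free energy (harmonic, 1 atm) above the reactant at its lowest located minimum at ωB97M-V/def2-TZVP//B3LYP-D3(BJ)/def2-SVP in the gas phase. Going from electronic energy to free energy (harmonic, 1 atm) at B3LYP-D3(BJ)/def2-SVP in the gas phase raises the barrier, counted from the reactant at its lowest located minimum, by 6.2 kcal/mol. Treating the low modes after Grimme yields a 31.1 kcal/mol barrier in free energy (low modes after Grimme, 1 atm) above the reactant at its lowest located minimum at ωB97M-V/def2-TZVP//B3LYP-D3(BJ)/def2-SVP in the gas phase. Going from electronic energy to free energy (low modes after Grimme, 1 atm) at B3LYP-D3(BJ)/def2-SVP in the gas phase raises the barrier, counted from the reactant at its lowest located minimum, by 4.4 kcal/mol. The other standard state appears in a 32.9 kcal/mol barrier in free energy (harmonic, 1 M) above the reactant at its lowest located minimum at ωB97M-V/def2-TZVP//B3LYP-D3(BJ)/def2-SVP in the gas phase and in a 31.1 kcal/mol barrier in free energy (low modes after Grimme, 1 M) above the reactant at its lowest located minimum at ωB97M-V/def2-TZVP//B3LYP-D3(BJ)/def2-SVP in the gas phase.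

The zero of the count is a choice as well. The reactant's lowest minimum is one starting point, and the minimum at the reactant end of the path is another. There the calculation has a 22.5 kcal/mol barrier in electronic energy above the minimum at the reactant end of the path at ωB97M-V/def2-TZVP//B3LYP-D3(BJ)/def2-SVP in the gas phase.

The step ends in the product. The path shows a -33.1 kcal/mol reaction energy in electronic energy between the minima at the two ends of the path at ωB97M-V/def2-TZVP//B3LYP-D3(BJ)/def2-SVP in the gas phase. The same path has a -29.6 kcal/mol reaction energy in electronic energy between the minima at the two ends of the path at B3LYP-D3(BJ)/def2-SVP in the gas phase. The step has a -29.5 kcal/mol reaction energy in electronic energy between the separate, relaxed molecules of the two sides at ωB97M-V/def2-TZVP//B3LYP-D3(BJ)/def2-SVP in the gas phase. The blind forecast of -30.0 kcal/mol for the reaction energy in electronic energy between the separate, relaxed molecules of the two sides at ωB97M-V/def2-TZVP//B3LYP-D3(BJ)/def2-SVP in the gas phase came out 0.5 kcal/mol too low, which counts as a hit.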